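The question is how high the barrier of `O=[C:1]1[C@@H:3]2C[C@H](c3ncco3)[C@@H:7]([CH:8]=[CH:9]2)[O:4]1>>O=[C:1]=[O:4].c1coc([C@H]2C[CH:3]=[CH:9][CH:8]=[CH:7]2)n1` lies, how long its two breaking bonds are at the transition state and how far those bonds have come there.

At first sight the forecaster pictured a bridged bicyclic lactone shedding carbon dioxide in one concerted event. The step drawn here, read from left to right, is a retro-Diels-Alder loss of carbon dioxide from the bicyclic adduct of a 2-pyrone and an alkene. The drawing can be read atom by atom. The carbonyl carbon C1 and the ring oxygen O4 form a bridge across a six-membered carbocycle, with C1 bonded to C3 and O4 bonded to C7. From C3 to C7 the ring runs one way through the alkene carbons C9 and C8, and the other way through a methylene carbon and the carbon that bears the oxazolyl group. That group stands next to C7. Two bonds break as drawn, C3-C1 and C7-O4. The atoms C1 and O4 leave with the carbonyl oxygen as carbon dioxide, and O4-C1 rises to a double bond. In the ring, C3-C9 and C8-C7 each rise to a double bond while C9-C8 drops to a single bond, so the other product is `C1=CC[C@H](c2ncco2)C=C1`, a cyclohexadiene with the oxazolyl group on one of its two saturated carbons.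

The forecaster reasoned that both bonds would have to stretch considerably before the new pi bonds took shape. The forecaster concluded that the transition state would be central. The two breaking bonds should be unequal, with the ester carbon-oxygen bond weaker than the carbon-carbon bond. The forecaster therefore expected C7-O4 to be the more extended of the two at the transition state. The forecaster expected only a small inductive effect on the barrier from the oxazolyl group, attached to neither reacting atom. The forecaster reasoned that this loss of carbon dioxide would need heating yet stay thermally accessible.

The answer starts with the energies. Unless something else is named, an energy here is an electronic energy at ωB97M-V/def2-TZVP on geometries from B3LYP-D3(BJ)/def2-SVP in the gas phase and a barrier is counted from the reactant at its lowest located minimum. From one side of the arrow to the other, the step comes with a reaction energy of -1.7 kcal/mol between the separate, relaxed molecules of the two sides, in electronic energy at ωB97M-V/def2-TZVP//B3LYP-D3(BJ)/def2-SVP in the gas phase. The climb itself comes out as a barrier that comes to 39.9 kcal/mol above the reactant at its lowest located minimum, in electronic energy at ωB97M-V/def2-TZVP//B3LYP-D3(BJ)/def2-SVP in the gas phase. The blind forecast of 33.0 kcal/mol for the barrier in electronic energy above the reactant at its lowest located minimum at ωB97M-V/def2-TZVP//B3LYP-D3(BJ)/def2-SVP in the gas phase proved 6.9 kcal/mol too low.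

The next question is the geometry of the saddle point, taken one bridging bond at a time. For the carbon-carbon bond of the bridge the calculation has C3-C1 measuring 1.53 Å at the reactant end of the path and C3-C1 measuring 1.79 Å at the transition state. The forecast of 2.05 Å for C3-C1 proved 0.26 Å too long. The carbon-oxygen bond of the bridge appears in the optimised structures with C7-O4 measuring 1.45 Å at the reactant end of the path and C7-O4 measuring 2.18 Å at the transition state. The forecast of 2.25 Å for C7-O4 proved 0.07 Å too long, which counts as a hit.

What remains is how far the electrons have moved between the bonds at the saddle point. Charges are IAO charges and bond orders are Wiberg bond orders in the IAO basis, at B3LYP-D3(BJ)/def2-SVP. The bonds of the ring carry a bond order of 1.28 for C3-C9 at the transition state, a bond order of 1.45 for C8-C7 and a bond order of 1.43 for C9-C8. The departing carbon dioxide unit has a bond order of 1.50 for O4-C1. Its ring oxygen appears as O4 with a charge of -0.34 e at the reactant end of the path and O4 with a charge of -0.44 e at the transition state. Its carbonyl carbon appears as C1 with a charge of 0.51 e at the reactant end of the path and C1 with a charge of 0.53 e at the transition state.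

The two bridging bonds come last. The bond order of C7-O4 at the transition state, 0.27, is smaller than that of C3-C1, 0.58. C3-C1 stands at 38% of its change in bond order at the transition state, and C7-O4 stands at 71% of its change in bond order. Along the path C3-C1 lags behind C7-O4. The path has a single stage. On average the two breaking bonds stand at 54% of their change in bond order at the transition state. The blind forecast that the transition state would be central holds: the transition state is central.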